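Drawn with labels, the methylcarbamoyl member is `CNC(=O)[C@@H]1C[C@H:9]2[CH:1]=[N:7][C@:2]1(C)[N:4]=[N:8]2` and the hydrogen member is `C[C@@:2]12CC[C@@H:9]([CH:1]=[N:7]1)[N:8]=[N:4]2`. Both carry a methyl group on C2 and a hydrogen on C9, and N4 and N8 form a doubly bonded nitrogen bridge between those two carbons. C1 is doubly bonded to N7, and N7 is bonded to C2. The reaction as drawn for the methylcarbamoyl member is `CNC(=O)[C@@H]1C[C@H:9]2[CH:1]=[N:7][C@:2]1(C)[N:4]=[N:8]2>>CNC(=O)[C@@H]1C[CH:9]=[CH:1][N:7]=[C:2]1C.[N:8]#[N:4]`. C2-N4 and N8-C9 break in it, and N4 and N8 leave as dinitrogen. What remains is a six-membered ring holding one nitrogen. In that ring C2-N7 rises to a double bond and C9-C1 rises to a double bond, while C1-N7 drops to a single bond; in the departing dinitrogen, N4-N8 rises to a triple bond.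

The members differ in one group. The methylcarbamoyl group replaces a hydrogen on the ring carbon bonded to C2. That carbon is no reacting atom, and it stands next to C2, one end of the breaking C2-N4 bond.

The forecaster reasoned that the group would act on C2 weakly and inductively through one saturated carbon. The forecaster expected a slight weakening of C2-N4 and, mistakenly, some delocalisation from the amide into C2 as that atom becomes trigonal; the saturated carbon between the amide and C2 rules out such conjugation. Flattening of the ring should ease the compression of the group in the rigid reactant. The forecaster concluded that the methylcarbamoyl member would have the lower barrier, and that the gap would be the work of ring relief and weak inductive action.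

Energies are given in electronic energy at ωB97M-V/def2-TZVP//B3LYP-D3(BJ)/def2-SVP in the gas phase, unless something else is named, and a barrier is counted from the reactant at its lowest located minimum. On the direction of the effect, the blind forecast that the methylcarbamoyl member would have the lower barrier does not hold: the barrier in electronic energy above the reactant at its lowest located minimum at ωB97M-V/def2-TZVP//B3LYP-D3(BJ)/def2-SVP in the gas phase for the hydrogen member, 10.8 kcal/mol, is lower than that for the methylcarbamoyl member, 12.0 kcal/mol. The blind forecast of 1.5 kcal/mol for the gap by which the methylcarbamoyl member would lie below the other, both barriers taken in electronic energy above the reactant at its lowest located minimum at ωB97M-V/def2-TZVP//B3LYP-D3(BJ)/def2-SVP in the gas phase, came out 2.7 kcal/mol too large. The barrier in electronic energy above the reactant at its lowest located minimum at ωB97M-V/def2-TZVP//B3LYP-D3(BJ)/def2-SVP in the gas phase of the methylcarbamoyl member lies 1.2 kcal/mol above that of the hydrogen member.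

What do the two transition states look like, bond by bond? By bond order is meant the Wiberg bond order in the IAO basis, at B3LYP-D3(BJ)/def2-SVP. Attention goes to C2-N4, the breaking bond at the carbon beside the group. The methylcarbamoyl member has a C2-N4 distance of 1.84 Å at the transition state of the methylcarbamoyl member, and the hydrogen member has a C2-N4 distance of 1.81 Å at the transition state of the hydrogen member. The two members are about the same in the N8-C9 distance, the mean share of their change in bond order that the two breaking bonds have made and the synchronicity, all at the transition state. Within the methylcarbamoyl member, C2-N4 at the transition state of the methylcarbamoyl member, 1.84 Å, and N8-C9, 1.83 Å, are about the same. Within the hydrogen member, C2-N4 at the transition state of the hydrogen member, 1.81 Å, and N8-C9, 1.84 Å, are about the same. C2-N4 and N8-C9 are about equally far along at the transition state of the methylcarbamoyl member, and at the transition state of the hydrogen member, N8-C9 and C2-N4 are about equally far along. Along the path, the transition state is early in both members.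

At the end of the step, with dinitrogen gone, the reaction energy in electronic energy between the separate, relaxed molecules of the two sides at ωB97M-V/def2-TZVP//B3LYP-D3(BJ)/def2-SVP in the gas phase for the methylcarbamoyl member, -35.5 kcal/mol, is lower than that for the hydrogen member, -34.3 kcal/mol. From the geometry optimisations themselves, the barrier in electronic energy above the reactant at its lowest located minimum at B3LYP-D3(BJ)/def2-SVP in the gas phase for the methylcarbamoyl member, 8.4 kcal/mol, is higher than that for the hydrogen member, 7.1 kcal/mol.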